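`[Rh+2:2]<-1<-2<-3<-4([O:1]C(=[O:3])C(C)(C)C)(<-[c]5(C)[c]4(C)[c-]3(C)[c]2([c]15C)C)<-[n:5]1c(-c2nc(o[cH:6]2)NC(=O)c2ccccc2)cccc1`

On both sides of this step the ring carrying five methyl groups stays on Rh2, N5 of the pyridine ring stays on Rh2, O1 stays on Rh2, and the benzoyl amide on the oxazole stays untouched. The step reads `[Rh+2:2]<-1<-2<-3<-4([O:1]C(=[O:3])C(C)(C)C)(<-[c]5(C)[c]4(C)[c-]3(C)[c]2([c]15C)C)<-[n:5]1c(-c2nc(o[cH:6]2)NC(=O)c2ccccc2)cccc1>>[Rh+2:2]<-1<-2<-3<-4<-5([c:6]6oc(NC(c7ccccc7)=O)nc6-c6[n:5]5cccc6)(<-[O:1]=C(C(C)(C)C)[OH:3])<-[c]5([c]4(C)[c-]3([c]2([c]15C)C)C)C`. The neural network potential OrbMol v2 produced structures and energies. By the drawing, Rh2-C6 and H6-O3 form, and C6-H6 breaks. The step is a carbon-hydrogen cleavage at rhodium in which a bound carboxylate takes the hydrogen. The ligands of Rh2 at the start include pentamethylcyclopentadienyl and pivalate. The drawing leaves it out, but at the start C6 is in contact with Rh2. The pyridine ring joins the oxazole at the carbon beside C6, and the new bond makes a five-membered ring through Rh2. The system is a cation with one charge, computed without a counterion.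

The forecaster, who saw the kind of step, the drawing and a short note on the start, and no number, judged the start well prepared, with N5 holding the substrate and O3 only having to swing towards H6. It took the barrier to be mostly the cost of passing the proton across, not of opening a chelate or losing a ligand. It reasoned that H6, beside the ring oxygen of the oxazole, was fairly acidic and that C6 was electron-rich enough to engage the cationic metal. The ring of five methyl groups, it judged, made rhodium somewhat less electrophilic and crowded the site, while the tert-butyl group made O3 a good base, and together these pointed to a modest barrier. For the product it weighed a strong bond from rhodium to C6, together with the chelate, against a carboxylate-to-metal bond traded for a weak contact through O1 of the neutral acid, and it settled on a slightly downhill step. At the transition state it pictured the new bond from Rh2 to C6 as almost formed and the proton roughly midway in transit.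

OrbMol v2 imitates ωB97M-V/def2-TZVPD, and a small network taught at that level on like steps corrected its electronic energies. The start is the form with one carboxylate arm free, and the cost of getting there from the chelate is left out. The scale is gas-phase electronic energy, from the starting minimum. The computation shows a climb of 6.5 kcal/mol to the saddle point. One starting conformer lies behind the barrier. For the barrier the forecast came to 13.0 kcal/mol, 6.5 kcal/mol too high. The end lies 4.0 kcal/mol below the start. The end minimum faces a return barrier of 10.5 kcal/mol. On the end minus the start the forecaster gave -3.0 kcal/mol, which is 1.0 kcal/mol too high.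

The geometry comes next. At the saddle point Rh2-C6 stands at 2.18 Å; it is 2.46 Å in the first minimum and 2.01 Å in the second minimum. The guess for Rh2-C6 at the saddle, 2.19 Å, came out 0.01 Å too long. In the first minimum C6-H6 is 1.08 Å, at the transition state 1.33 Å. For C6-H6 at the saddle point the forecast stood at 1.35 Å, 0.02 Å too long. H6-O3 moves from 1.28 Å in the transition structure to 0.98 Å in the second minimum. At the transition state the angle C6-H6-O3 comes to 174°. Rh2-O1 moves from 2.06 Å in the first minimum to 2.10 Å at the transition state and to 2.17 Å in the second minimum, and Rh2-N5 runs from 2.13 Å in the first minimum to 2.14 Å at the saddle point and to 2.15 Å in the second minimum. The angle O1-Rh2-C6 is 95° in the transition structure, and the angle N5-Rh2-C6 passes from 78° in the transition structure to 77° in the second minimum. Zero-point energy is not part of the electronic energies, while a hydrogen moves in this step. The remaining steps of the cycle were not computed.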